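`C[C@H:5]1[CH:9]=[C:8](C=O)[CH2:6][C:7]1=[O:4]>>C/[CH:5]=[CH:9]/[C:8](C=O)=[CH2:6].[C-:7]#[O+:4]`

`C[C@H:5]1[CH:9]=[C:8](c2cccc(F)c2)[CH2:6][C:7]1=[O:4]>>C/[CH:5]=[CH:9]/[C:8](c1cccc(F)c1)=[CH2:6].[C-:7]#[O+:4]`

The pair shown is made of two reactions of a single class: from left to right as drawn, a cheletropic loss of carbon monoxide from a cyclic ketone to a diene each time.

The formyl member and the 3-fluorophenyl member alike have on the left-hand side a five-membered cyclic ketone, whose ring runs C5, C9, C8, C6, C7: C7 carries the carbonyl oxygen O4, C5 is a stereocentre with a methyl group, C6 is a methylene carbon, and C9 and C8 share the ring double bond. The right-hand side of each holds two molecules: carbon monoxide, made of C7 and O4, and an open-chain diene whose carbon chain runs from the methyl group through C5, C9 and C8 to C6. Two bonds are gone, C5-C7 and C6-C7, and the ring with them. C5-C9 rises to a double bond, drawn trans, and C8-C6 rises to a double bond at the methylene end, while C9-C8 drops to a single bond. C7-O4, a double bond on the left-hand side, stands as the triple bond of carbon monoxide on the right-hand side, with a formal negative charge on C7 and a formal positive charge on O4. The one group changed sits on C8: a formyl group in the formyl member, a 3-fluorophenyl group in the 3-fluorophenyl member. On each side it stands on an atom whose drawn bonds to C9 and C6 change, and that atom is next to C6, one of the two carbons that lose their bond to C7.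

In the solvent model no structure is relaxed again: reactants and products stand as optimised in the gas phase; both reaction energies are defined alike: the difference between the separate, relaxed molecules of the two sides, with the left-hand side subtracted; the four reaction energies are electronic energies, computed at B3LYP-D3(BJ)/def2-SVP; a difference of 1.0 kcal/mol or less is too close to call; above that, the lower reaction energy is the more negative or less positive one. The formyl member has a reaction energy of 28.5 kcal/mol in the gas phase, the 3-fluorophenyl member one of 30.3 kcal/mol, so that the formyl member lies 1.8 kcal/mol lower. The formyl member's reaction energy in a conductor-like polarizable continuum model of acetonitrile amounts to 31.5 kcal/mol, the 3-fluorophenyl member's to 33.0 kcal/mol, so that the formyl member lies 1.5 kcal/mol lower. The difference, the 3-fluorophenyl member's reaction energy less the formyl member's, is itself a reaction energy: that of a formal exchange, the 3-fluorophenyl member's reaction run forwards and the formyl member's run backwards. From the gas phase to the conductor-like model of acetonitrile, +3.0 kcal/mol is the shift of the formyl member's reaction energy and +2.7 kcal/mol that of the 3-fluorophenyl member's; the difference between the two changes by 0.3 kcal/mol, from +1.8 kcal/mol to +1.5 kcal/mol. In this class, where 320 pairs of 264 reactions are counted, the median shift of a reaction energy is 2.3 kcal/mol in size, the median change of a difference 0.4 kcal/mol; eight in ten differences change by 0.9 kcal/mol or less; for the 192 pairs that can be ranked in the gas phase, the ranking in the conductor-like model of acetonitrile is the same in 175, reversed in none and too close to call in 17; that count includes this pair. In the case of one more pair from this class, take the difference as it stands in the gas phase and use that value in the conductor-like model of acetonitrile: eight pairs out of ten stay within 0.9 kcal/mol; the lower member stays the lower in 175 of 192 pairs that can be ranked; the 0.4 kcal/mol of a difference compares with 2.3 kcal/mol for a reaction energy on its own: at least double; what is measured is the change of medium, not the error of the continuum model. For this pair the rule is off by 0.3 kcal/mol, a miss within the 0.9 kcal/mol that covers eight pairs in ten; the ranking is the same both times: the formyl member lies lower in the gas phase and in the conductor-like model of acetonitrile.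

How often such an estimate holds was counted on some computed cases of the class; for further cases it may hold less often.

With the geometries unchanged, a better level, ωB97M-V/def2-TZVP, gives gas-phase reaction energies of +24.5 kcal/mol for the formyl member and +24.8 kcal/mol for the 3-fluorophenyl member. By those values the two reaction energies are too close to rank. In acetonitrile, by the same solvent shifts as above, they become +27.5 kcal/mol for the formyl member and +27.5 kcal/mol for the 3-fluorophenyl member, so there the two reaction energies are too close to rank.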